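`N#C[C:3]#[N+:6][O-:2].CO/[CH:4]=[CH:7]/C#N`

Notes to self on what "the barrier" means for this cycloaddition. Start with the ring in which the bonds change: at the transition state the reacting atoms O2, N6, C3, C7 and C4 form a ring of five atoms. The three-atom piece comes from `N#C[C:3]#[N+:6][O-:2]`, where C3 carries a cyano group and O2 has the formal negative charge. The two-atom piece comes from `CO/[CH:4]=[CH:7]/C#N`, where C4 bears the methoxy group and C7 bears a cyano group. The new bonds are C3-C7, which forms, and O2-C4, which forms. C3-N6 drops to a double bond and C7-C4 drops to a single bond. The product is `CO[C@H:4]1[O:2][N:6]=[C:3](C#N)[C@@H:7]1C#N`, a five-membered heterocycle.

There is one saddle point. How high is it, and how many correct answers does that question have? Which kind of energy is quoted, and from where is the climb counted?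

Convention before anything else: the level is ωB97M-V/def2-TZVP//B3LYP-D3(BJ)/def2-SVP in the gas phase and the energies are given in electronic energy, unless something else is named; a barrier is counted from the separated molecules. With that fixed, the calculation finds a barrier of 14.0 kcal/mol in electronic energy above the separated molecules at ωB97M-V/def2-TZVP//B3LYP-D3(BJ)/def2-SVP in the gas phase.

Now walk through the kinds of energy, keeping the zero where it is. Zero-point energy comes next: going from electronic energy to electronic energy with zero-point energy at B3LYP-D3(BJ)/def2-SVP in the gas phase moves the barrier, counted from the separated molecules, by 0.3 kcal/mol, which counts as about the same. With it included, the saddle point stands at a barrier of 13.7 kcal/mol in electronic energy with zero-point energy above the separated molecules at ωB97M-V/def2-TZVP//B3LYP-D3(BJ)/def2-SVP in the gas phase. The enthalpy of activation is the enthalpy of the transition state minus the enthalpy of the starting point, so it holds the electronic energy, the zero-point energy and the thermal corrections. For this step, going from electronic energy to enthalpy at B3LYP-D3(BJ)/def2-SVP in the gas phase moves the barrier, counted from the separated molecules, by 0.6 kcal/mol, which counts as about the same. The computed value is a barrier of 13.4 kcal/mol in enthalpy above the separated molecules at ωB97M-V/def2-TZVP//B3LYP-D3(BJ)/def2-SVP in the gas phase.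

What does the free energy do? Here going from electronic energy to free energy (harmonic, 1 atm) at B3LYP-D3(BJ)/def2-SVP in the gas phase raises the barrier, counted from the separated molecules, by 10.2 kcal/mol. The result is a barrier of 24.2 kcal/mol in free energy (harmonic, 1 atm) above the separated molecules at ωB97M-V/def2-TZVP//B3LYP-D3(BJ)/def2-SVP in the gas phase. How are the low modes handled? Treated after Grimme, they lead to a barrier of 24.9 kcal/mol in free energy (low modes after Grimme, 1 atm) above the separated molecules at ωB97M-V/def2-TZVP//B3LYP-D3(BJ)/def2-SVP in the gas phase. Which standard state? Keeping that treatment and changing the standard state, I get a barrier of 23.0 kcal/mol in free energy (low modes after Grimme, 1 M) above the separated molecules at ωB97M-V/def2-TZVP//B3LYP-D3(BJ)/def2-SVP in the gas phase.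

Second knob: the starting point of the count. From where else can the climb be counted? The optimised structures yield a barrier of 17.8 kcal/mol in electronic energy above the complex of the two partners at ωB97M-V/def2-TZVP//B3LYP-D3(BJ)/def2-SVP in the gas phase. The free energy from this zero is a barrier of 20.8 kcal/mol in free energy (harmonic, 1 atm) above the complex of the two partners at ωB97M-V/def2-TZVP//B3LYP-D3(BJ)/def2-SVP in the gas phase. How far apart do the two zeros lie at the level of the geometries? The answer: counted from the complex of the two partners the barrier in electronic energy at B3LYP-D3(BJ)/def2-SVP in the gas phase is 4.9 kcal/mol higher than counted from the separated molecules. Keep basis-set superposition in mind: with a double-zeta basis, partners that sit close use each other's basis functions, so the complex and the saddle point both come out a few kcal/mol too low relative to the separated molecules.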